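`C1CCC([C@@H:3]2[N:6]=[CH:8][CH2:4]2)C1>>C1CCC(/[CH:3]=[N:6]/[CH:8]=[CH2:4])C1`

`Fc1ccc([C@@H:3]2[CH2:4][CH:8]=[N:6]2)cc1>>Fc1ccc(/[CH:3]=[N:6]/[CH:8]=[CH2:4])cc1`

Read from left to right, both reactions drawn here are of one class: each is a four-electron ring opening of a 1-azetine.

The single change between the two structures is the group on C3. The cyclopentyl member carries a saturated ring of five carbons there, joined through one ring carbon. The 4-fluorophenyl member carries a benzene ring instead, with a fluorine on the ring carbon opposite the point of attachment. C3 is a reacting atom, and the group sits directly on it. Every other atom is the same in the two reactions.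

Each starting molecule is a four-membered ring of C3, C4, C8 and N6, with a double bond between C8 and N6. C4 is a methylene, and C3 holds one hydrogen beside the group and is a stereocentre as drawn. One ring bond breaks, C4-C3, and no new bond forms between separate atoms. In the same step, C4-C8 rises to a double bond, N6-C3 rises to a double bond, and C8-N6 drops to a single bond. Each product is an open chain running C4, C8, N6, C3, with a methylene end at C4. The group stays on C3, which is no longer a stereocentre.

The kind of energy and the medium stay the same throughout: electronic energy, in the gas phase; a barrier means, for both members, the height above the reactant at its lowest located minimum; at 1.0 kcal/mol or less a gap counts as too close to call; the energies at both levels rest on the geometries optimised at B3LYP-D3(BJ)/def2-SVP.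

The cyclopentyl member's barrier stands at 32.1 kcal/mol and the 4-fluorophenyl member's at 25.3 kcal/mol at B3LYP/def2-SVP, a gap of 6.8 kcal/mol with the 4-fluorophenyl member as the lower.

For the cyclopentyl member the barrier at B3LYP-D3(BJ)/def2-SVP is 31.3 kcal/mol, for the 4-fluorophenyl member it is 25.5 kcal/mol, a gap of 5.8 kcal/mol with the 4-fluorophenyl member as the lower.

Between B3LYP/def2-SVP and B3LYP-D3(BJ)/def2-SVP the two barriers move by -0.8 kcal/mol (the cyclopentyl member) and +0.2 kcal/mol (the 4-fluorophenyl member); with its sign, as the 4-fluorophenyl member's barrier less the cyclopentyl member's, the gap reads -6.8 kcal/mol and then -5.8 kcal/mol: a move of 1.0 kcal/mol.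

Over 399 counted pairs, made of 336 reactions of this class, by size, the median move is 0.3 kcal/mol for a barrier and 0.2 kcal/mol for a gap, and eight gaps of ten move by 0.8 kcal/mol or less; among the 266 pairs with a called gap at B3LYP/def2-SVP the order is the same at B3LYP-D3(BJ)/def2-SVP for 254, the other way round for none and too close to call for 12; the count takes in this pair too.

As for a further pair of this class, the gap at B3LYP-D3(BJ)/def2-SVP is estimated as the gap at B3LYP/def2-SVP, plus or minus 0.8 kcal/mol in eight cases of ten; against a gap's 0.2 kcal/mol, a barrier's own median move is 0.3 kcal/mol: more, but not twice as much; how true either level is lies outside these numbers.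

Here the gap moves by 1.0 kcal/mol, which is beyond the allowance of 0.8 kcal/mol; the pair's order holds: the 4-fluorophenyl member has the lower barrier at B3LYP/def2-SVP and at B3LYP-D3(BJ)/def2-SVP.

How often such an estimate holds was counted on some computed cases of the class; for further cases it may hold less often.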